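We begin with the ring of atoms in which the bonds change, and we put the step on the board to find it: `CS[c:3]1o[cH:7][cH:6][cH:2]1.COC(=O)OC[CH:9]=[O:4]>>COC(=O)OC[C@H:9]1[C@H:7]2O[C@:3](SC)([CH:2]=[CH:6]2)[O:4]1`. Reading round from C3, we pass C2, C6, C7, C9 and O4, and at the saddle point these six reacting atoms form a ring; its shape is exo. As drawn, from left to right, this step is a hetero-Diels-Alder reaction of a diene with a heterodienophile.

Let us read the structures slowly. On the left, C3 carries the methylthio group, C3 and C7 are both bonded to the ring oxygen, and C9 and O4 are the carbon and oxygen of the aldehyde. Two bonds form, C7-C9 and C3-O4. C9-O4 drops to a single bond. C2-C3 and C7-C6 each drop to a single bond, and C6-C2 rises to a double bond.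

Where do the geometries come from? The saddle point and the minima on both sides are optimised at B3LYP-D3(BJ)/def2-SVP, and every other level here is a single point on those geometries. So we have open questions on the board: how high is the barrier at the geometry's own level, what is the reaction energy there, and what do the other two levels give for each?

The level is B3LYP-D3(BJ)/def2-SVP in the gas phase, the energies are given in electronic energy and a barrier is counted from the separated molecules, unless something else is named. For this step the calculation gives a barrier that comes to 15.3 kcal/mol above the separated molecules, in electronic energy at B3LYP-D3(BJ)/def2-SVP in the gas phase. Between the two sides we write down a 2.2 kcal/mol reaction energy between the separate, relaxed molecules of the two sides, in electronic energy at B3LYP-D3(BJ)/def2-SVP in the gas phase.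

Now we keep those geometries and change the level. The first single point brings a barrier that comes to 19.9 kcal/mol above the separated molecules, in electronic energy at M06-2X/def2-TZVP//B3LYP-D3(BJ)/def2-SVP in the gas phase. Beside it on the board goes a 0.8 kcal/mol reaction energy between the separate, relaxed molecules of the two sides, in electronic energy at M06-2X/def2-TZVP//B3LYP-D3(BJ)/def2-SVP in the gas phase. How large is the shift on the barrier? With B3LYP-D3(BJ)/def2-SVP as the reference, M06-2X/def2-TZVP//B3LYP-D3(BJ)/def2-SVP gives a barrier, counted from the separated molecules, that is 4.6 kcal/mol higher, in electronic energy in the gas phase.

We take the remaining level in the same way. The second single point brings a barrier that comes to 18.6 kcal/mol above the separated molecules, in electronic energy at ωB97X-D/6-311+G(d,p)//B3LYP-D3(BJ)/def2-SVP in the gas phase. For the two sides we note a 1.0 kcal/mol reaction energy between the separate, relaxed molecules of the two sides, in electronic energy at ωB97X-D/6-311+G(d,p)//B3LYP-D3(BJ)/def2-SVP in the gas phase. And the shift on this barrier? With B3LYP-D3(BJ)/def2-SVP as the reference, ωB97X-D/6-311+G(d,p)//B3LYP-D3(BJ)/def2-SVP gives a barrier, counted from the separated molecules, that is 3.3 kcal/mol higher, in electronic energy in the gas phase.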